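When people quote "the barrier" for this step, which number do they mean?

Start with the bonds. In `CC(=O)C[S:7]C.C=C[CH2:1][Br:2]>>C=C[CH2:1][S@@+:7](C)CC(C)=O.[Br-:2]`, S7-C1 forms and C1-Br2 breaks. The step drawn here, read from left to right, is a bimolecular alkylation of a sulfide by an alkyl halide to a sulfonium salt. Now read the structures. On the left, S7 carries a methyl group and a methylene that leads to a ketone carbonyl, while C1 carries Br2 and a vinyl group. On the right, S7 holds three carbons and a positive charge, and Br2 stands alone as bromide with a negative charge.

Between the two sides lies one saddle point, and you will meet several numbers for it, each of them correct. So ask two things. What kind of energy is being quoted? From which starting point is it counted?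

Take the plainest case. What follows is electronic energy at ωB97M-V/def2-TZVP on geometries from B3LYP-D3(BJ)/ma-def2-SVP (with p functions on hydrogen) in a conductor-like polarizable continuum model of acetonitrile wherever nothing else is named, with each barrier counted from the separated molecules; the geometries were optimised in that medium too. On that footing the calculation gives a barrier in electronic energy above the separated molecules at ωB97M-V/def2-TZVP//B3LYP-D3(BJ)/ma-def2-SVP (with p functions on hydrogen) in a conductor-like polarizable continuum model of acetonitrile that comes to 16.1 kcal/mol.

Now walk through the kinds of energy, one at a time. Zero-point energy is the next rung, and there the step has a barrier in electronic energy with zero-point energy above the separated molecules at ωB97M-V/def2-TZVP//B3LYP-D3(BJ)/ma-def2-SVP (with p functions on hydrogen) in a conductor-like polarizable continuum model of acetonitrile that comes to 16.4 kcal/mol. The enthalpy of activation is the difference in heat content, at constant pressure, between the transition state and the starting molecules. For this step the enthalpy rung shows a barrier in enthalpy above the separated molecules at ωB97M-V/def2-TZVP//B3LYP-D3(BJ)/ma-def2-SVP (with p functions on hydrogen) in a conductor-like polarizable continuum model of acetonitrile that comes to 16.6 kcal/mol. Free energy comes next, and the calculation reports a barrier in free energy (harmonic, 1 atm) above the separated molecules at ωB97M-V/def2-TZVP//B3LYP-D3(BJ)/ma-def2-SVP (with p functions on hydrogen) in a conductor-like polarizable continuum model of acetonitrile that comes to 27.1 kcal/mol. The low modes can be handled in a second way, and that version of the free energy gives a barrier in free energy (low modes after Grimme, 1 atm) above the separated molecules at ωB97M-V/def2-TZVP//B3LYP-D3(BJ)/ma-def2-SVP (with p functions on hydrogen) in a conductor-like polarizable continuum model of acetonitrile that comes to 28.6 kcal/mol. The standard state is the final choice on this ladder. For the harmonic treatment it brings a barrier in free energy (harmonic, 1 M) above the separated molecules at ωB97M-V/def2-TZVP//B3LYP-D3(BJ)/ma-def2-SVP (with p functions on hydrogen) in a conductor-like polarizable continuum model of acetonitrile that comes to 25.2 kcal/mol. For the low-mode treatment it brings a barrier in free energy (low modes after Grimme, 1 M) above the separated molecules at ωB97M-V/def2-TZVP//B3LYP-D3(BJ)/ma-def2-SVP (with p functions on hydrogen) in a conductor-like polarizable continuum model of acetonitrile that comes to 26.7 kcal/mol.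

Now the second question. Every barrier so far was counted from the separated molecules. Counted from the complex of the two partners the barrier in electronic energy at B3LYP-D3(BJ)/ma-def2-SVP (with p functions on hydrogen) in a conductor-like polarizable continuum model of acetonitrile is 3.5 kcal/mol higher than counted from the separated molecules. One caution: in a basis of this size each partner borrows the other's basis functions once the two are close, which lowers the complex and the transition state by a few kcal/mol against the separated molecules (basis-set superposition). From that complex the step has a barrier in electronic energy above the complex of the two partners at ωB97M-V/def2-TZVP//B3LYP-D3(BJ)/ma-def2-SVP (with p functions on hydrogen) in a conductor-like polarizable continuum model of acetonitrile that comes to 18.8 kcal/mol. In free energy the same complex gives a barrier in free energy (harmonic, 1 M) above the complex of the two partners at ωB97M-V/def2-TZVP//B3LYP-D3(BJ)/ma-def2-SVP (with p functions on hydrogen) in a conductor-like polarizable continuum model of acetonitrile that comes to 20.7 kcal/mol.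

Where does the step lead? The step shows a -5.7 kcal/mol reaction energy in electronic energy between the minima at the two ends of the path at B3LYP-D3(BJ)/ma-def2-SVP (with p functions on hydrogen) in a conductor-like polarizable continuum model of acetonitrile. The path has a -5.6 kcal/mol reaction energy in electronic energy between the minima at the two ends of the path at ωB97M-V/def2-TZVP//B3LYP-D3(BJ)/ma-def2-SVP (with p functions on hydrogen) in a conductor-like polarizable continuum model of acetonitrile.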